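How high is the barrier in `N#C[C:10]1=[C:3](c2cccc(F)c2)[O:6][C:9](=[O:7])[C:4]1=[O:2]>>N#C[C:10]([C:3](c1cccc(F)c1)=[O:6])=[C:4]=[O:2].[C-:9]#[O+:7]`, and what does its transition state look like?

On seeing these structures, the forecaster thought that C9-C4 should be the weak link of the ring, since it joins two carbonyl carbons.

The step drawn here, read from left to right, is a loss of carbon monoxide from a furan-2,3-dione to an alpha-oxoketene.

Let us read the drawing together, atom by atom. The reactant is a five-membered ring made of C10, C3, O6, C9 and C4. C10 carries the cyano group and C3 carries the fluorophenyl group, and these two ring carbons are joined by a double bond. C9 and C4 are neighbours in the ring, with O7 as the carbonyl oxygen on C9 and O2 as the carbonyl oxygen on C4. O6 links C9 to C3. Two bonds break, O6-C9 and C9-C4, and C9 is the atom they share. That releases C9 with O7 as carbon monoxide, and C9-O7 rises to a triple bond. What remains is an open chain. O6-C3 rises to a double bond, so C3 becomes a ketone carbon beside the fluorophenyl group. C10-C3 drops to a single bond, and C4-C10 rises to a double bond, which gives the ketene with C4 bound to O2. Take your time with this drawing; every later number belongs to one of these bonds.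

Now back to the forecaster. The forecaster argued that O6-C9 should keep partial double-bond character from a lone pair of the ring oxygen. It expected that bond to stretch less than C9-C4 at the transition state. The forecaster reasoned that the cyano group and the fluorophenyl group should both stabilize the developing alpha-oxoketene. It judged that carbon monoxide should be an excellent leaving fragment. The barrier was expected to come from a cost, since the stabilization of the dione ring would have to be given up ahead of the conjugation of the ketene. The forecaster concluded that one breaking bond should be well advanced at the saddle point while the other should stay substantially intact, and that this should make the transition state central.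

Now we can open the calculation, one question at a time. You asked what the transition state looks like, so the geometry comes first and the energy comes at the end. Start with the carbon-oxygen bond that breaks. The optimised reactant has O6-C9 measuring 1.40 Å at the reactant end of the path, and the saddle point shows O6-C9 measuring 2.19 Å at the transition state. The forecast of 1.75 Å for O6-C9 was 0.44 Å too short.

The carbon-carbon bond is the second one to look at. Here the reactant has C9-C4 measuring 1.55 Å at the reactant end of the path, and the saddle point shows C9-C4 measuring 2.19 Å at the transition state. The forecast of 2.05 Å for C9-C4 was 0.14 Å too short, which counts as a hit. The guess that O6-C9 would stretch less than C9-C4 does not hold: it stretches more.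

Lengths tell only part of this, so let us also count the bonding between the atoms. By bond order is meant the Wiberg bond order in the IAO basis, by charge the IAO charge, at B3LYP-D3(BJ)/def2-SVP. For the breaking bonds, the calculation has O6-C9 with a bond order of 0.17 at the transition state and C9-C4 with a bond order of 0.28. The three bonds that stay in the chain show O6-C3 with a bond order of 1.67, C10-C3 with a bond order of 1.08 and C4-C10 with a bond order of 1.38. The two carbonyl units, the departing one and the remaining one, show C9-O7 with a bond order of 2.45 and C4-O2 with a bond order of 2.05.

The next thing to ask is how far each breaking bond has travelled. O6-C9 has covered 83% of the way to its product bond order, while C9-C4 has covered 69% of the way to its product bond order. On average the two breaking bonds stand at 76% of their change in bond order. The blind forecast that the transition state would be central does not hold: the saddle point is late.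

You may also want to know how the path unfolds. Along the path O6-C9 changes before C9-C4. The path runs in two stages through a single transition state, with no minimum between them. The calculation attaches a synchronicity of 0.91 at the transition state to this pair of bonds.

The charges on three ring atoms are best read in pairs. The ring oxygen carries a charge of -0.30 e on O6 at the reactant end of the path and a charge of -0.40 e on O6 at the transition state. The departing carbon carries a charge of 0.47 e on C9 at the reactant end of the path and a charge of 0.25 e on C9 at the transition state. The ketene carbon carries a charge of 0.31 e on C4 at the reactant end of the path and a charge of 0.47 e on C4 at the transition state.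

And now your first question, how high the step climbs. Energies are given in electronic energy at ωB97M-V/def2-TZVP//B3LYP-D3(BJ)/def2-SVP in the gas phase, unless something else is named, and a barrier is counted from the reactant at its lowest located minimum. The whole step comes with a 16.7 kcal/mol reaction energy in electronic energy between the separate, relaxed molecules of the two sides at ωB97M-V/def2-TZVP//B3LYP-D3(BJ)/def2-SVP in the gas phase. Keeping the structures of the saddle point and of the minima on both sides as B3LYP-D3(BJ)/def2-SVP gave them, the barrier in electronic energy above the reactant at its lowest located minimum in the gas phase is 32.2 kcal/mol at B3LYP-D3(BJ)/def2-SVP, 31.9 kcal/mol at M06-2X/6-31G(d), 30.1 kcal/mol at M06-2X/def2-TZVP, 39.1 kcal/mol at PBE0-D3(BJ)/def2-SVP and 28.8 kcal/mol at ωB97M-V/def2-TZVP. The blind forecast of 30.0 kcal/mol for the barrier in electronic energy above the reactant at its lowest located minimum at ωB97M-V/def2-TZVP//B3LYP-D3(BJ)/def2-SVP in the gas phase was 1.2 kcal/mol too high, which counts as a hit.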